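How high is the barrier for `C[C:11]1=[CH:10][CH2:5][C:7](c2cccc(C#N)c2)=[CH:4][CH2:9]1>>C[c:11]1[cH:10][cH:5][c:7](-c2cccc(C#N)c2)[cH:4][cH:9]1.[H][H]`, and what does its transition state look like?

The forecaster pictured H5 and H9 leaving C5 and C9 in one motion and joining into one molecule. Let us follow that thought patiently, with the drawing in front of us. Walk around the ring and you pass C5, C10, C11, C9, C4 and C7, six atoms in all. C5 and C9 face each other across the ring, and each carries one of the named hydrogens. The methyl group stands on C11 and the cyanophenyl group on C7. The bonds H5-C5 and C9-H9 break, and the bond H5-H9 forms. As drawn, from left to right, this step is a loss of dihydrogen from a cyclohexa-1,4-diene to an arene.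

Now the reasoning about cost. The forecaster reasoned that two strong carbon-hydrogen bonds would have to be largely broken before the new bond and the arene ring could pay anything back. It argued that the gain of the arene ring should bring the cost below that of two plain cleavages, and it judged that the step would still be a hard one. The forecaster expected the methyl and cyanophenyl groups to ease the climb a little. It reasoned that the carbon-hydrogen bonds would stretch well past their resting length while the hydrogen-hydrogen bond was still unfinished. The forecaster concluded that the transition state would be central. It guessed one length for each breaking bond and one figure for the barrier.

Now we can open the calculation, and we begin with the geometry. The optimised reactant has H5-C5 measuring 1.11 Å at the reactant end of the path and C9-H9 measuring 1.11 Å. Move to the saddle point and look at the hydrogen on C5, where the structure has H5-C5 measuring 1.50 Å at the transition state. The forecast of 1.53 Å for H5-C5 was 0.03 Å too long, which counts as a hit. Across the ring, the structure has C9-H9 measuring 1.51 Å. The forecast of 1.56 Å for C9-H9 was 0.05 Å too long, which counts as a hit. Set those two side by side: H5-C5 at the transition state, 1.50 Å, and C9-H9, 1.51 Å, are about the same. The third bond to watch shows H5-H9 measuring 1.03 Å at the transition state, and the path ends with H5-H9 measuring 0.76 Å at the product end of the path.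

Lengths alone leave open how far each change has gone, so we need a second measure. The bond orders are of Wiberg's kind, in the IAO basis and the charges are IAO charges, at B3LYP-D3(BJ)/def2-SVP. The three bonds that are made or broken show H5-C5 with a bond order of 0.46 at the transition state, C9-H9 with a bond order of 0.45 and H5-H9 with a bond order of 0.43. The bond order of H5-C5 at the transition state, 0.46, and that of C9-H9, 0.45, are about the same. Measured from one end of the path to the other, H5-C5 has made 50% of its change in bond order at the transition state, and C9-H9 has made 51% of its change in bond order. For the bond between the hydrogens, H5-H9 has made 43% of its change in bond order. Averaging the three, on average the three forming and breaking bonds stand at 48% of their change in bond order. The blind forecast that the transition state would be central holds: the transition state is central.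

Two further questions belong here: how the path is built, and how the two departing hydrogens relate to each other. The path runs in one stage, and along the path C9-H9 and H5-C5 change together. At the saddle point itself, C9-H9 and H5-C5 are about equally far along at the transition state. Across the three changing bonds the calculation reports a synchronicity of 0.95 at the transition state.

The ring is taking part as well, so look at its carbon-carbon bonds at that same point. Around C5 the ring has C5-C10 with a bond order of 1.19 at the transition state and C5-C7 with a bond order of 1.16. Around C9 the matching pair is C11-C9 with a bond order of 1.16 and C9-C4 with a bond order of 1.21. The two bonds drawn double in the reactant stand as C10-C11 with a bond order of 1.67 and C4-C7 with a bond order of 1.62.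

Next, the atoms that are parting company. On one side, the reactant end has a charge of 0.13 e on H5 at the reactant end of the path and a charge of -0.25 e on C5. The saddle point has a charge of 0.03 e on H5 at the transition state and a charge of -0.15 e on C5. On the other side, the reactant end has a charge of 0.13 e on H9 at the reactant end of the path and a charge of -0.25 e on C9. The saddle point has a charge of 0.04 e on H9 at the transition state and a charge of -0.16 e on C9.

That leaves the question you began with, the energy. The level is ωB97X-D/def2-SVP//B3LYP-D3(BJ)/def2-SVP in the gas phase and the energies are given in electronic energy with zero-point energy, unless something else is named; a barrier is counted from the minimum at the reactant end of the path. Comparing the two ends, the calculation arrives at a reaction energy in electronic energy with zero-point energy between the minima at the two ends of the path at ωB97X-D/def2-SVP//B3LYP-D3(BJ)/def2-SVP in the gas phase that comes to -3.7 kcal/mol. The climb comes out as a barrier in electronic energy with zero-point energy above the minimum at the reactant end of the path at ωB97X-D/def2-SVP//B3LYP-D3(BJ)/def2-SVP in the gas phase that comes to 46.8 kcal/mol. The blind forecast of 41.0 kcal/mol for the barrier in electronic energy with zero-point energy above the minimum at the reactant end of the path at ωB97X-D/def2-SVP//B3LYP-D3(BJ)/def2-SVP in the gas phase was 5.8 kcal/mol too low.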